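The reaction as drawn is `C1[C@H](C[C@H](C=1)[N:2](CCC[CH2:8][Br:5])CCCNCC1CC1)N>>[C@H]1(C=C[C@@H](C1)[N+:2]1([CH2:8]CCC1)CCCNCC1CC1)N.[Br-:5]`. N2 is a tertiary amine nitrogen with three carbon groups on it. One is a five-membered carbon ring with one double bond and a primary amine. One is a three-carbon chain ending in a secondary amine, which bears a cyclopropylmethyl group. The third is a four-carbon chain whose terminal methylene, C8, carries Br5.

Which bonds have to change? N2-C8 forms and C8-Br5 breaks. The change drawn is a displacement of bromide by an amine of the same chain, which closes a ring. The product `[C@H]1([N+]2(CCCC2)CCCNCC2CC2)C=C[C@@H](N)C1` holds a five-membered ring and a formal positive charge on nitrogen, and `[Br-]` is the anion beside it.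

What should the structures say about the cost and the shape of this step? The forecaster reasoned that charge separation between neutral groups would raise the barrier. It judged that an electron-rich nitrogen and a good leaving group would lower it. The tether should bend the attack away from a straight line at some cost. The forecaster pictured a late transition state with much charge built up. It expected C8-Br5 to be stretched well beyond its normal length. It expected N2-C8 to be clearly longer than a finished bond, with the short tether drawing it in.

The origin of both geometries and energies is OrbMol v2, a neural network potential. For all that comes next, counting starts at the minimum on the reactant side, with gas-phase electronic energy, unless noted.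

How long are the two bonds at the transition state? As reference values, the reactant has C8-Br5 at 1.96 Å at the reactant end, and the product has N2-C8 at 1.53 Å at the product end of the path. The optimised transition state shows 2.09 Å for N2-C8 and 2.50 Å for C8-Br5 in the transition structure. The forecast of 2.00 Å for N2-C8 was 0.09 Å too short. On the breaking bond, the forecast of 2.55 Å for C8-Br5 came out 0.05 Å too long.

For the next two numbers, the Wiberg bond orders are those of GFN2-xTB. The saddle point carries N2-C8 with a bond order of 0.30 in the transition structure beside C8-Br5 with a bond order of 0.56. By these bond orders and the lengths, the transition state lies earlier than the forecaster pictured.

How high is the climb? The calculation arrives at a barrier that comes to 23.2 kcal/mol. The blind guess of 23.0 kcal/mol for the barrier proved 0.2 kcal/mol too low. The path started from one starting conformer.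

And the balance of the whole step? The ring closure comes with a reaction energy of -0.5 kcal/mol between the two end minima, where the products stay together as an ion pair. The potential was fitted to ωB97M-V/def2-TZVPD.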